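`C[Si:6](C)(C)[CH2:7][C:8](c1c(F)c(F)c(F)c(F)c1F)=[O:2]`

Make Si6-O2, break Si6-C7: those are the two bonds at silicon in `C[Si:6](C)(C)[CH2:7][C:8](c1c(F)c(F)c(F)c(F)c1F)=[O:2]>>C[Si:6](C)(C)[O:2][C:8](c1c(F)c(F)c(F)c(F)c1F)=[CH2:7]`. The step drawn here, read from left to right, is a 1,3-shift of a silyl group from carbon to oxygen.

Start with the left side. The reactant is a ketone. Its carbonyl carbon C8 carries three partners: O2 through a double bond, C7 through a single bond, and a pentafluorophenyl ring through a single bond. That ring is a six-membered benzene ring with one fluorine on each of its five free carbons; the sixth ring carbon is the one attached to C8. C7 is a methylene carbon with two hydrogens, joined to C8 on one side and to Si6 on the other. Si6 carries three methyl groups plus C7, which makes four single bonds from silicon to carbon. O2 is terminal in the reactant, bonded to C8 alone. Read along the chain, the reacting atoms are Si6, C7, C8 and O2, with silicon at one end and oxygen at the other. The drawing has no formal charges, and both sides hold the same atoms, so this is an isomerisation of a single molecule.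

Four bonds change. Si6-C7 breaks and Si6-O2 forms. C7-C8 rises to a double bond, and C8-O2 drops to a single bond. The spectators are the two hydrogens on C7, the three methyl groups on Si6 and the fluorinated ring on C8; each keeps its attachment. The product is a silyl enol ether, and what is new in it is the silicon-oxygen link and a methylene end at C7.

Both barriers count from the reactant at its lowest located minimum, at B3LYP-D3(BJ)/def2-SVP in the gas phase, with geometries and harmonic frequencies of that level; in this class one molecule passes through the saddle point. The energy that vibrations keep at absolute zero, the zero-point energy, differs between starting point and saddle point: that difference is added. The barrier goes from 35.4 kcal/mol in electronic energy to 34.2 kcal/mol with zero-point energy: by -1.2 kcal/mol. Four in five of 135 counted reactions of the class show a correction from -1.2 kcal/mol to -0.8 kcal/mol, median -1.0 kcal/mol. A margin of 0.2 kcal/mol around the electronic barrier less 1.0 kcal/mol took in at least four in five of these reactions: keep it for a further reaction. For this reaction the median correction gives 34.4 kcal/mol, the computed barrier 34.2 kcal/mol: a gap of 0.2 kcal/mol, inside the margin.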